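`ClC(Cl)(Cl)[C:5]([O:7][C@@H:1](c1cccnc1)[CH:9]=[CH2:4])=[NH:6]`

Two bonds have to be dealt with here: N6-C4 forms and O7-C1 breaks. The step as drawn is `ClC(Cl)(Cl)[C:5]([O:7][C@@H:1](c1cccnc1)[CH:9]=[CH2:4])=[NH:6]>>ClC(Cl)(Cl)[C:5](=[O:7])[NH:6][CH2:4]/[CH:9]=[CH:1]\c1cccnc1`. The step drawn here, read from left to right, is a [3,3]-sigmatropic rearrangement of an allylic imidate to an amide (the Overman type).

Holding the two sides against each other gives the rest of the bookkeeping. C5-O7 rises to a double bond, and N6-C5 drops to a single bond. C1-C9 rises to a double bond, and C9-C4 drops to a single bond. The pyridine ring stays on C1 and the trichloromethyl group stays on C5. At the saddle point the reacting atoms form a ring of six atoms, a chair.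

Reading this as a synthetic chemist, I have two questions. How high is the barrier? And which barrier do I mean, given that one saddle point can be quoted as several different numbers?

To pin down the starting figure, what follows is electronic energy at ωB97M-V/def2-TZVP on geometries from B3LYP-D3(BJ)/def2-SVP in the gas phase wherever nothing else is named, with each barrier counted from the reactant at its lowest located minimum. Here the calculation finds a barrier above the reactant at its lowest located minimum, in electronic energy at ωB97M-V/def2-TZVP//B3LYP-D3(BJ)/def2-SVP in the gas phase that comes to 34.9 kcal/mol.

Now I bring in the vibrations, one layer at a time. The first layer is zero-point energy, and the step then carries a barrier above the reactant at its lowest located minimum, in electronic energy with zero-point energy at ωB97M-V/def2-TZVP//B3LYP-D3(BJ)/def2-SVP in the gas phase that comes to 33.9 kcal/mol. Enthalpy is the second layer, with a barrier above the reactant at its lowest located minimum, in enthalpy at ωB97M-V/def2-TZVP//B3LYP-D3(BJ)/def2-SVP in the gas phase that comes to 33.4 kcal/mol. The third layer is free energy, where the step carries a barrier above the reactant at its lowest located minimum, in free energy (harmonic, 1 atm) at ωB97M-V/def2-TZVP//B3LYP-D3(BJ)/def2-SVP in the gas phase that comes to 36.4 kcal/mol.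

Free energy can also handle the soft vibrations another way. The treatment of low modes after Grimme gives each vibration an entropy between that of a harmonic oscillator and that of a free rotor, the softer the vibration, the closer to the rotor, while zero-point energy and enthalpy stay harmonic. With that treatment the step carries a barrier above the reactant at its lowest located minimum, in free energy (low modes after Grimme, 1 atm) at ωB97M-V/def2-TZVP//B3LYP-D3(BJ)/def2-SVP in the gas phase that comes to 35.2 kcal/mol.

One choice remains, the standard state. Moving the reference from pressure to concentration, the step shows a barrier above the reactant at its lowest located minimum, in free energy (harmonic, 1 M) at ωB97M-V/def2-TZVP//B3LYP-D3(BJ)/def2-SVP in the gas phase that comes to 36.4 kcal/mol. On that same reference, the treatment of low modes gives a barrier above the reactant at its lowest located minimum, in free energy (low modes after Grimme, 1 M) at ωB97M-V/def2-TZVP//B3LYP-D3(BJ)/def2-SVP in the gas phase that comes to 35.2 kcal/mol.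

Where does the step lead? On the right stands the amide `[O:7]=[C:5]([NH:6][CH2:4]/[CH:9]=[CH:1]\c1cccnc1)C(Cl)(Cl)Cl`, with N6 bonded to C4 and O7 double-bonded to C5. The step has a -18.6 kcal/mol reaction energy between the minima at the two ends of the path, in electronic energy at ωB97M-V/def2-TZVP//B3LYP-D3(BJ)/def2-SVP in the gas phase. The path also has a -23.0 kcal/mol reaction energy between the minima at the two ends of the path, in electronic energy at B3LYP-D3(BJ)/def2-SVP in the gas phase.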